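Let us begin with what the forecaster could see and what it could not. It has the structures in front of it, the bonds that change, the level and the medium; it has no number from the calculation. We put the same drawing on the board: `C/[C:5]([CH3:8])=[CH:1]/[CH:4]=[N:9]/c1ccc(Cl)cc1>>C[C:5](=[CH2:8])/[CH:1]=[CH:4]\[NH:9]c1ccc(Cl)cc1`.

Let us read it slowly, left side of the arrow, atom by atom. C5 carries two methyl groups, and one of them is C8, which holds the hydrogen H8. C5 is double-bonded to C1, C1 is joined to C4 by a single bond, and C4 is double-bonded to N9, which bears the aryl ring with its chlorine. On the right of the arrow the former H8 stands on N9, and C8 has become a methylene end on C5. One bond forms, H8-N9, and one breaks, H8-C8. Around the chain, C8-C5 rises to a double bond, C1-C4 rises to a double bond, C5-C1 drops to a single bond and C4-N9 drops to a single bond.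

The step drawn here, read from left to right, is a [1,5] sigmatropic shift of hydrogen from a methyl group, cis to the imine carbon and facing the lone pair of nitrogen, to the nitrogen of a 1-azadiene, giving a dienamine.

A forecaster with these structures alone would have to name a barrier, two lengths and the look of the transition state. Let us follow it in that order. The forecaster reasoned that H8 must bridge C8 and N9, and that the chain would have to curl into a compact shape to allow it. It argued that this should cost a good deal on an all-carbon chain. It thought nitrogen a better acceptor of hydrogen than carbon, and it expected the barrier to come down somewhat for that reason. The forecaster inferred one figure for the barrier from these terms.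

For the two bonds to hydrogen, the forecaster reasoned that H8-C8 should be stretched well beyond its normal length at the transition state. It reasoned that H8-N9 should be slightly shorter than H8-C8 on account of the shorter equilibrium length of a nitrogen-hydrogen bond. The forecaster assumed that all the bond changes would run in concert around the ring, and that the transition state should be central.

Now we open the calculation, with one convention on the board: unless the sentence names something else, read every energy as electronic energy with zero-point energy at ωB97M-V/def2-TZVP on geometries from B3LYP-D3(BJ)/def2-SVP in the gas phase and every barrier as measured from the reactant at its lowest located minimum. The climb comes out as a 26.3 kcal/mol barrier at ωB97M-V/def2-TZVP//B3LYP-D3(BJ)/def2-SVP in the gas phase, in electronic energy with zero-point energy, above the reactant at its lowest located minimum. The blind forecast of 33.0 kcal/mol for the barrier in electronic energy with zero-point energy above the reactant at its lowest located minimum at ωB97M-V/def2-TZVP//B3LYP-D3(BJ)/def2-SVP in the gas phase lies 6.7 kcal/mol over the calculated value. For the step as a whole the calculation has a 3.5 kcal/mol reaction energy at ωB97M-V/def2-TZVP//B3LYP-D3(BJ)/def2-SVP in the gas phase, in electronic energy with zero-point energy, between the reactant and the product, each at its lowest located minimum. The path runs in one stage.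

Let us now watch the hydrogen on its way across. On the carbon side we begin with H8-C8 at 1.10 Å at the reactant end of the path and come to H8-C8 at 1.40 Å at the transition state. The forecast of 1.38 Å for H8-C8 is 0.02 Å shorter than the calculated value and counts as a hit. On the nitrogen side the optimised structure has H8-N9 at 1.32 Å. The forecast of 1.32 Å for H8-N9 is exactly the calculated value and counts as a hit. The path then reaches H8-N9 at 1.02 Å at the product end of the path.

We turn from lengths to electrons, and we need one more convention: by bond order is meant the Wiberg bond order in the IAO basis, by charge the IAO charge, at B3LYP-D3(BJ)/def2-SVP. The moving hydrogen has a bond order of 0.44 for H8-N9 at the transition state and a bond order of 0.44 for H8-C8. Along the chain we read a bond order of 1.33 for C8-C5 and a bond order of 1.37 for C1-C4. The two remaining bonds of the chain have a bond order of 1.42 for C5-C1 and a bond order of 1.48 for C4-N9.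

Where does the charge sit on the three atoms that handle the hydrogen? H8 carries 0.16 e on H8 at the reactant end of the path and then 0.22 e on H8 at the transition state. C8 has -0.39 e on C8 at the reactant end of the path and then -0.46 e on C8 at the transition state. N9 has -0.28 e on N9 at the reactant end of the path and then -0.25 e on N9 at the transition state.

How far along its change does each of the two bonds stand? H8-N9 has covered 50% of the way to its product bond order, and H8-C8 has covered 53% of the way to its product bond order. On average the two forming and breaking bonds stand at 52% of their change in bond order. The blind forecast that the transition state would be central holds: the transition state is central.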